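As drawn, `C=C(C)[S:8]C` has a sulfur atom, S8, that carries a methyl group on one side and an isopropenyl group on the other. Its partner `C[C:4](=[O:3])[O:5][OH:6]` is a peroxy acid. The acyl carbon C4 bears a methyl group, the doubly bonded oxygen O3 and the oxygen O5. O5 is joined to the terminal oxygen O6, and O6 holds the hydrogen H6.

What has to change to reach `C=C(C)[S@:8](C)=[O:6]` and `C[C:4]([OH:3])=[O:5]`? S8-O6 forms, which places the terminal oxygen on sulfur. O6-O5 breaks, and O6-H6 breaks as well. H6-O3 forms, so the hydrogen ends on the oxygen that was drawn as the carbonyl oxygen. Within the acid fragment the two carbon-oxygen bonds exchange their roles: O5-C4 rises to a double bond and C4-O3 drops to a single bond. The whole step reads `C=C(C)[S:8]C.C[C:4](=[O:3])[O:5][OH:6]>>C=C(C)[S@:8](C)=[O:6].C[C:4]([OH:3])=[O:5]`.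

On which structures do the energies stand? The saddle point and the minima on both sides were optimised at B3LYP-D3(BJ)/def2-SVP in the gas phase. Every other level enters as a single point on those geometries.

Before any energy is named, the convention needs saying: what follows is electronic energy at B3LYP-D3(BJ)/def2-SVP in the gas phase wherever nothing else is named, with each barrier counted from the separated molecules.

How high is the barrier at the geometry's own level? The optimisation yields a barrier in electronic energy above the separated molecules at B3LYP-D3(BJ)/def2-SVP in the gas phase that comes to 4.6 kcal/mol.

What do the three other levels give for the same saddle point? The first single point delivers a barrier in electronic energy above the separated molecules at B3LYP/6-31G(d)//B3LYP-D3(BJ)/def2-SVP in the gas phase that comes to 8.4 kcal/mol. Next in the sequence stands a barrier in electronic energy above the separated molecules at M06-2X/6-311+G(d,p)//B3LYP-D3(BJ)/def2-SVP in the gas phase that comes to 16.3 kcal/mol. The calculation then finds a barrier in electronic energy above the separated molecules at ωB97X-D/def2-SVP//B3LYP-D3(BJ)/def2-SVP in the gas phase that comes to 15.4 kcal/mol.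

Where do the products lie? Starting again with the geometry's own level, the two sides are separated by a reaction energy of -30.2 kcal/mol in electronic energy between the separate, relaxed molecules of the two sides at B3LYP-D3(BJ)/def2-SVP in the gas phase. The first single point has a reaction energy of -29.7 kcal/mol in electronic energy between the separate, relaxed molecules of the two sides at B3LYP/6-31G(d)//B3LYP-D3(BJ)/def2-SVP in the gas phase. Then comes a reaction energy of -33.8 kcal/mol in electronic energy between the separate, relaxed molecules of the two sides at M06-2X/6-311+G(d,p)//B3LYP-D3(BJ)/def2-SVP in the gas phase. The remaining one returns a reaction energy of -30.4 kcal/mol in electronic energy between the separate, relaxed molecules of the two sides at ωB97X-D/def2-SVP//B3LYP-D3(BJ)/def2-SVP in the gas phase.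

How does each barrier stand against that of the geometry's own level? In electronic energy in the gas phase, the change from B3LYP-D3(BJ)/def2-SVP to B3LYP/6-31G(d)//B3LYP-D3(BJ)/def2-SVP raises the barrier, counted from the separated molecules, by 3.8 kcal/mol. In electronic energy in the gas phase, the change from B3LYP-D3(BJ)/def2-SVP to M06-2X/6-311+G(d,p)//B3LYP-D3(BJ)/def2-SVP raises the barrier, counted from the separated molecules, by 11.7 kcal/mol. In electronic energy in the gas phase, the change from B3LYP-D3(BJ)/def2-SVP to ωB97X-D/def2-SVP//B3LYP-D3(BJ)/def2-SVP raises the barrier, counted from the separated molecules, by 10.8 kcal/mol. Outside that comparison, ωB97M-V/def2-TZVP, which benchmarks usually find more accurate, gives this step a reaction energy of -43.6 kcal/mol on the same geometries. ωB97M-V/def2-TZVP also gives this step a barrier of 15.4 kcal/mol, though there it is not clearly the better level.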